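In `c1coc(/[CH:4]=[CH:3]/[CH:1]=[CH2:9])c1.CC(=O)OC[CH:5]=[O:8]>>CC(=O)OC[C@@H:5]1[CH2:9][CH:1]=[CH:3][C@H:4](c2ccco2)[O:8]1`, a furan ring sits on C4, one end of the diene, and the two inner carbons, C3 and C1, each carry one hydrogen. The other end of the diene, C9, is a methylene end. On the aldehyde, C5 bears the acetoxymethyl group and one hydrogen, and a double bond joins it to O8. As drawn, from left to right, this step is a hetero-Diels-Alder reaction of a diene with a heterodienophile.

In the drawn product, C9-C5 and C4-O8 are new bonds, and they close a six-membered ring that contains O8. C5-O8, C9-C1 and C3-C4 each drop to a single bond, and C1-C3 rises to a double bond. The saddle point and the minima on both sides were optimised at B3LYP-D3(BJ)/def2-SVP in gas phase. At that saddle point the reacting atoms form a ring of six atoms, and its shape is endo, with acetoxymethyl as the reference group. Every other level here is a single point on those same structures.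

How far does the barrier differ from one level to the next? And how high is it at each? The level is B3LYP-D3(BJ)/def2-SVP in the gas phase, the energies are given in electronic energy and a barrier is counted from the separated molecules, unless something else is named.

Two of the other levels keep the basis set of the geometry's own level. First, set against B3LYP-D3(BJ)/def2-SVP, B3LYP/def2-SVP//B3LYP-D3(BJ)/def2-SVP raises the barrier, counted from the separated molecules, by 8.2 kcal/mol; both barriers are in electronic energy in the gas phase. With another functional on that basis set, set against B3LYP-D3(BJ)/def2-SVP, PBE0-D3(BJ)/def2-SVP//B3LYP-D3(BJ)/def2-SVP lowers the barrier, counted from the separated molecules, by 1.8 kcal/mol; both barriers are in electronic energy in the gas phase. Of the remaining three levels, two share a functional and differ in basis set. The first of that pair brings this result: set against B3LYP-D3(BJ)/def2-SVP, ωB97X-D/6-311+G(d,p)//B3LYP-D3(BJ)/def2-SVP raises the barrier, counted from the separated molecules, by 4.2 kcal/mol; both barriers are in electronic energy in the gas phase. For the second of the pair, set against B3LYP-D3(BJ)/def2-SVP, ωB97X-D/def2-TZVP//B3LYP-D3(BJ)/def2-SVP raises the barrier, counted from the separated molecules, by 6.0 kcal/mol; both barriers are in electronic energy in the gas phase. The last level has a functional of its own, and in the calculation set against B3LYP-D3(BJ)/def2-SVP, ωB97M-V/def2-TZVP//B3LYP-D3(BJ)/def2-SVP raises the barrier, counted from the separated molecules, by 5.8 kcal/mol; both barriers are in electronic energy in the gas phase.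

Now the barriers themselves, in the same order of levels. The geometry's own level gives a 15.6 kcal/mol barrier at B3LYP-D3(BJ)/def2-SVP in the gas phase, in electronic energy, above the separated molecules. Then comes a 23.8 kcal/mol barrier at B3LYP/def2-SVP//B3LYP-D3(BJ)/def2-SVP in the gas phase, in electronic energy, above the separated molecules. The same saddle point next shows a 13.8 kcal/mol barrier at PBE0-D3(BJ)/def2-SVP//B3LYP-D3(BJ)/def2-SVP in the gas phase, in electronic energy, above the separated molecules. The calculation continues with a 19.8 kcal/mol barrier at ωB97X-D/6-311+G(d,p)//B3LYP-D3(BJ)/def2-SVP in the gas phase, in electronic energy, above the separated molecules. Beside it stands a 21.6 kcal/mol barrier at ωB97X-D/def2-TZVP//B3LYP-D3(BJ)/def2-SVP in the gas phase, in electronic energy, above the separated molecules. The last entry is a 21.4 kcal/mol barrier at ωB97M-V/def2-TZVP//B3LYP-D3(BJ)/def2-SVP in the gas phase, in electronic energy, above the separated molecules.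

What of the two ends of the path, the separate molecules and the product? The geometry's own level has a -20.9 kcal/mol reaction energy at B3LYP-D3(BJ)/def2-SVP in the gas phase, in electronic energy, between the separate, relaxed molecules of the two sides. Then comes a -10.2 kcal/mol reaction energy at B3LYP/def2-SVP//B3LYP-D3(BJ)/def2-SVP in the gas phase, in electronic energy, between the separate, relaxed molecules of the two sides. Next stands a -28.8 kcal/mol reaction energy at PBE0-D3(BJ)/def2-SVP//B3LYP-D3(BJ)/def2-SVP in the gas phase, in electronic energy, between the separate, relaxed molecules of the two sides. The calculation continues with a -22.7 kcal/mol reaction energy at ωB97X-D/6-311+G(d,p)//B3LYP-D3(BJ)/def2-SVP in the gas phase, in electronic energy, between the separate, relaxed molecules of the two sides. Beside it stands a -21.0 kcal/mol reaction energy at ωB97X-D/def2-TZVP//B3LYP-D3(BJ)/def2-SVP in the gas phase, in electronic energy, between the separate, relaxed molecules of the two sides. The last entry is a -23.4 kcal/mol reaction energy at ωB97M-V/def2-TZVP//B3LYP-D3(BJ)/def2-SVP in the gas phase, in electronic energy, between the separate, relaxed molecules of the two sides.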